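Look at the drawn structures with me. On the left stand the substrate and the phthalimide oxyl, on the right their two products: `c1ccccc1S(=O)(C1=NO[C@@H:1]([C@H]1c1cc(c(c(OC)c1)OC)OC)[c:8]1cc(c(cc1)OC)O)=O.c1cc2C([N:9]([O:4])C(c2cc1)=O)=O>>[c:8]1([C:1]2ON=C([C@@H]2c2cc(c(c(OC)c2)OC)OC)S(c2ccccc2)(=O)=O)cc(c(OC)cc1)O.C1(=O)[N:9]([OH:4])C(c2ccccc21)=O`. What can you read off? C1 is a carbon of a five-membered ring. It is bonded to H1, to a ring oxygen and to C8 of an aryl ring. In the phthalimide oxyl, O4 is bonded to N9. Between the two sides, the C1-H1 bond breaks and the H1-O4 bond forms. The drawing shows a hydrogen atom transfer to the phthalimide N-oxyl radical.

What would someone conclude from the pictures alone? The forecaster was given the drawings, the bonds that change, the method and what was asked, and no number. The forecaster reasoned that the oxyl radical should be electrophilic. It expected the new oxygen-hydrogen bond to be fairly strong and the C1-H1 bond to be weakened twice over. The radical at C1 should be benzylic, and the lone pair of the ring oxygen should add to that gain. The forecaster thought that the methoxy group para to C8 should help a polar transition state. The sulfonyl unit and the ring oxygen should withdraw electrons and should offset those polar gains slightly. The five-membered ring might limit how well the radical centre aligns with the aryl ring. The forecaster reasoned that the moving hydrogen should carry a real reorganisation cost, and it guessed a figure for the barrier on those grounds.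

And the lengths? The forecaster pictured a roughly central transition state with C1-H1 stretched and H1-O4 partly formed. It reasoned that H1-O4 should be the shorter of the two, since oxygen-hydrogen bonds should be shorter by nature than carbon-hydrogen bonds.

Now to the calculation: barriers are counted from the partners' complex, in gas-phase electronic energy. Geometries and energies stem from a neural network potential, OrbMol v2. The potential was fitted to ωB97M-V/def2-TZVPD. Each electronic energy carries a correction from a small network trained on related steps at the potential's target DFT level.

What is the barrier? The computation finds a 19.9 kcal/mol barrier. The blind forecast of 13.0 kcal/mol for the barrier ended up 6.9 kcal/mol too low. Across the whole step comes a reaction energy of -5.3 kcal/mol, between the path's two minima, with the products together as one complex. The barrier starts from one arrangement and conformer of the partners, and a lower one is not ruled out.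

Next, the bonds beside the moving hydrogen. The link from C8 to C1 shows C8-C1 at 1.50 Å at the path's start, a C8-C1 distance of 1.47 Å in the transition state and a C8-C1 distance of 1.40 Å at the product end. On the other partner, the link from N9 to O4 shows N9-O4 measuring 1.25 Å at the path's start, an N9-O4 distance of 1.32 Å in the transition state and an N9-O4 distance of 1.36 Å at the product end of the path.

What about C1-H1, the bond that breaks? The optimised structures have C1-H1 at 1.09 Å at the start of the path and a C1-H1 distance of 1.31 Å at the saddle. The guess of 1.29 Å for C1-H1 turned out 0.02 Å too short.

And the new bond to oxygen? For this one you have H1-O4 measuring 0.98 Å in the path's last minimum. The saddle point shows an H1-O4 distance of 1.28 Å. The forecast of 1.23 Å for H1-O4 turned out 0.05 Å too short. Electronic energies hold no zero-point energy, while a hydrogen moves in this step. A hydrogen bond that is not drawn joins a hydroxyl hydrogen that stays on its atom to a carbonyl oxygen (two bonds from N9) at the end.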